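At the reactant end of the path, the two molecules stand as they are drawn on the left of this scheme: `COC(=O)[CH:6]=[N+:4]=[N-:3].C[C:1](C(=O)C(F)(F)F)=[CH2:7]>>COC(=O)[C@@H:6]1[N:4]=[N:3][CH2:7][C@:1]1(C)C(=O)C(F)(F)F`. The step drawn here, read from left to right, is a 1,3-dipolar cycloaddition of a diazo compound to an alkene.

The diazo compound, `COC(=O)[CH:6]=[N+:4]=[N-:3]`, holds a chain of three atoms, C6, N4 and N3. C6 carries one hydrogen and the methyl ester group, N4 bears the formal positive charge, and N3, at the open end of the chain, bears the formal negative charge. The alkene, `[CH2:7]=[C:1](C)C(=O)C(F)(F)F`, has two carbons in its double bond. C1 is the substituted one: it holds a methyl group and a ketone carbonyl, and the carbonyl carbon in turn holds the trifluoromethyl group. C7 is a methylene end, with two hydrogens.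

Reading across the arrow, two bonds form: C6-C1 and N3-C7. C6 is joined to the substituted carbon and N3 to the methylene end. The drawn product, `COC(=O)[C@@H:6]1[N:4]=[N:3][CH2:7][C@:1]1(C)C(=O)C(F)(F)F`, has a ring of five atoms, running C6, N4, N3, C7, C1 and back to C6. In the same drawing, C6-N4 drops to a single bond and C1-C7 drops to a single bond. On the ring, C6 carries the ester group and a hydrogen, while C1 carries the methyl group and the ketone.

Two conventions apply to the account from here on. What follows is electronic energy at B3LYP-D3(BJ)/def2-SVP in the gas phase, with each barrier counted from the complex of the two partners, wherever nothing else is named. The bond orders are of Wiberg's kind, in the IAO basis.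

The structures alone leave open the energies and the position of the saddle point along the path. The atoms to watch on the climb are C6 with C1 and N3 with C7. 27% of the way along the stretch of the path in which the bonds change, the electronic energy at B3LYP-D3(BJ)/def2-SVP in the gas phase lies 16.3 kcal/mol above the complex of the two partners; C6-C1 measures 2.53 Å (bond order 0.13), N3-C7 measures 2.19 Å (0.23).

Where does the transition state lie? The transition state lies at 46% of the stretch of the path in which the bonds change. How far have the bond changes come at that point? Judged by how far the bond changes have come, the transition state is early. How high does it stand? The calculation arrives at a 20.2 kcal/mol barrier in electronic energy above the complex of the two partners at B3LYP-D3(BJ)/def2-SVP in the gas phase. For the same saddle point, the second energy evaluation comes to a 22.7 kcal/mol barrier in electronic energy above the complex of the two partners at ωB97M-V/def2-TZVP//B3LYP-D3(BJ)/def2-SVP in the gas phase. The path runs in one stage.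

The same two pairs, C6 with C1 and N3 with C7, come up again at the next point of interest. 50% of the way along the stretch of the path in which the bonds change, the electronic energy at B3LYP-D3(BJ)/def2-SVP in the gas phase lies 20.0 kcal/mol above the complex of the two partners; C6-C1 measures 2.30 Å (bond order 0.35), N3-C7 measures 1.93 Å (0.54). The point at 50% of that stretch is not the path's end: its energy stands 33.9 kcal/mol above the minimum at the product end of the path. The calculation finds a reaction energy of -13.9 kcal/mol in electronic energy between the minima at the two ends of the path at B3LYP-D3(BJ)/def2-SVP in the gas phase. With the geometries unchanged, a better level, ωB97M-V/def2-TZVP, gives this step a reaction energy of -22.6 kcal/mol.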